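Let us put on the board what the forecaster could see, and what stayed hidden. It could see the two drawn structures, `N/[N:8]=[C:9](\N)[O:7][CH2:3]O` and `N[N:8]([C:9](N)=[O:7])[CH2:3]O`, the list of bonds that change, and the method to be used. It saw no energy, no distance and no bond order from the calculation.

We read the drawing ourselves. In the reactant the hydroxymethyl carbon C3 hangs on O7. In the product it hangs on N8. Between the two pictures C3-N8 forms and C3-O7 breaks. C9 is bonded to both O7 and N8, so the reacting atoms close a ring of four atoms.

Now the forecaster's argument. The forecaster reasoned that a shift within so small a ring should be costly. It reasoned that the carbon could not be approached from the side opposite the leaving oxygen, and that both partial bonds would be long and weak at once. The forecaster expected some relief as well. It thought that the product with its full carbonyl group should be the more stable side, and that some of this gain would be felt at the saddle point. The forecaster argued that the hydroxyl oxygen on C3 could support positive charge on that carbon. It reasoned that the two amino groups should make N8 a better nucleophile. On geometry the forecaster pictured a charge-separated four-centre arrangement, and it expected the breaking bond to be a little shorter than the forming one. The forecaster judged that the saddle point would be central.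

What does the geometry give? At the saddle point we find C3-N8 at 2.40 Å and C3-O7 at 2.13 Å at the transition state. For the electronic picture we need a convention: bond orders are Wiberg bond orders in the IAO basis and charges are IAO charges, at B3LYP-D3(BJ)/def2-SVP on the data set's geometries. On how far each bond has come: C3-N8 has made 25% of its change in bond order at the transition state, and C3-O7 has made 66% of its change in bond order. The calculation adds that C3-O7 is further along than C3-N8 at the transition state. For the pair as a whole, the two forming and breaking bonds have made 45% of their change in bond order on average at the transition state. On the migrating carbon the calculation gives a charge of 0.11 e on C3, flanked by a charge of -0.56 e on O7 and a charge of -0.40 e on N8.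

Next we ask how high the saddle point stands, and here a word on conventions: unless something else is named, an energy here is an electronic energy at B3LYP-D3/TZVP in the gas phase, and a barrier is counted from the reactant as the data set optimised it on its own. The energies are the RGD1 data set's own, at B3LYP-D3/TZVP; the set assigned the saddle point to this reaction with a trained classifier and reports no path followed from it at a DFT level; bond orders and charges are ours, at B3LYP-D3(BJ)/def2-SVP on the data set's geometries. The calculation gives a barrier of 43.3 kcal/mol in electronic energy at B3LYP-D3/TZVP in the gas phase (above the reactant as the data set optimised it on its own). Between the two sides it gives a reaction energy of -19.2 kcal/mol in electronic energy at B3LYP-D3/TZVP in the gas phase (between the molecules of the two sides, each as the data set optimised it on its own). For the way back it gives a reverse barrier of 62.5 kcal/mol in electronic energy at B3LYP-D3/TZVP in the gas phase (above the product as the data set optimised it on its own).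

Now we go down the board, item by item. On the height: the blind forecast of 41.0 kcal/mol for the barrier in electronic energy at B3LYP-D3/TZVP in the gas phase (above the reactant as the data set optimised it on its own) came out 2.3 kcal/mol too low. On the forming bond: the blind forecast of 2.05 Å for C3-N8 at the transition state came out 0.35 Å too short. On the breaking bond: the forecast of 1.95 Å for C3-O7 came out 0.18 Å too short. On the position of the saddle point: the blind forecast that the transition state would be central holds: the saddle point is central.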